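`COc1ccccc1C[S@@H+:3][Si-:6](C)C>>COc1ccccc1C[S:3][SiH:6](C)C`

`C[Si-:6](C)[S@@H+:3]Cc1ccccc1F>>C[SiH:6](C)[S:3]Cc1ccccc1F`

The two reactions drawn here belong to one class: read from left to right, each is a shift of a hydrogen from sulfur to silicon in the Lewis adduct of a silylene with a single thiol molecule, the second half of the insertion into the S-H bond, computed in the gas phase.

In both reactions the reacting core is the same. The sulfur atom S3 carries a positive formal charge and three bonds: to H3, to Si6 and to a methylene carbon. The silicon atom Si6 carries a negative formal charge and three bonds: to S3 and to two methyl groups. The methylene carbon joins S3 to a benzene ring, and each reactant is neutral overall. In the 2-methoxyphenyl member and the 2-fluorophenyl member alike, the Si6-H3 bond forms and the S3-H3 bond breaks. The link between S3 and Si6 is drawn on both sides of the arrow.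

The one difference lies on the ring. The ring carbon next to the one bearing the methylene carbon carries a methoxy group in the 2-methoxyphenyl member and a fluorine atom in the 2-fluorophenyl member. That position is neither a reacting atom nor a neighbour of one: three carbon atoms, the methylene carbon and two ring carbons, stand between the changed group and S3. In each product the formal charges are gone: S3 has two bonds, to the methylene carbon and to Si6, and Si6 has four, to S3, to the former H3 and to the two methyl groups.

A gap is called only where it is larger than 1.0 kcal/mol; the numbers compared are electronic energies in the gas phase; the energies at both levels rest on the geometries optimised at B3LYP-D3(BJ)/def2-SVP; a barrier means, for both members, the height above the reactant at its lowest located minimum.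

At M06-2X/def2-TZVP one finds a barrier of 14.3 kcal/mol for the 2-methoxyphenyl member and of 12.7 kcal/mol for the 2-fluorophenyl member; between the two lies a gap of 1.6 kcal/mol, the 2-fluorophenyl member being the lower.

The 2-methoxyphenyl member comes to a barrier of 15.3 kcal/mol at ωB97M-V/def2-TZVP, the 2-fluorophenyl member to one of 13.3 kcal/mol; between the two lies a gap of 2.0 kcal/mol, the 2-fluorophenyl member being the lower.

The barriers move by +1.0 kcal/mol for the 2-methoxyphenyl member and by +0.6 kcal/mol for the 2-fluorophenyl member between M06-2X/def2-TZVP and ωB97M-V/def2-TZVP; the gap, the 2-fluorophenyl member's barrier less the 2-methoxyphenyl member's, goes from -1.6 kcal/mol to -2.0 kcal/mol: a move of 0.4 kcal/mol.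

For the 123 pairs counted in this class, which 117 reactions make up, a single barrier moves by a median of 1.1 kcal/mol, the gap of a pair by a median of 0.1 kcal/mol, signs left aside; eight of ten gaps stay within 0.3 kcal/mol; of the 61 pairs with a called gap at M06-2X/def2-TZVP the order is the same at ωB97M-V/def2-TZVP for 57, the other way round for none and too close to call for 4; this pair is among those counted.

With a further pair of the class in view, what the gap is at M06-2X/def2-TZVP serves as the estimate at ωB97M-V/def2-TZVP, and eight of ten stay within 0.3 kcal/mol of that; against a gap's 0.1 kcal/mol, a barrier's own median move is 1.1 kcal/mol: twice as much or more; none of these numbers says how accurate either level is.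

Here the gap moves by 0.4 kcal/mol, which is beyond the allowance of 0.3 kcal/mol; the pair's order holds: the 2-fluorophenyl member has the lower barrier at M06-2X/def2-TZVP and at ωB97M-V/def2-TZVP.

How often such an estimate holds was counted on some computed cases of the class; for further cases it may hold less often.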